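`c1ccc([C:1]([CH:9]=[C:3]=[O:8])=[O:5])cc1.CO[C:10]#[CH:2]>>CO[c:10]1[o:5][c:1](-c2ccccc2)[cH:9][c:3](=[O:8])[cH:2]1`

`c1ccc([C:1]([CH:9]=[C:3]=[O:8])=[O:5])cc1.Cl[C:10]#[CH:2]>>Cl[c:10]1[o:5][c:1](-c2ccccc2)[cH:9][c:3](=[O:8])[cH:2]1`

The two reactions shown share their class: either one, taken from left to right as drawn, is a [4+2] cycloaddition of an alpha-oxoketene with an alkyne to a 4H-pyran-4-one.

The alpha-oxoketene on the left-hand side is common to the methoxy member and the chloro member: C1 bears a phenyl group, is doubly bonded to O5 and is singly bonded to C9, while C9 carries one hydrogen and is doubly bonded to C3, which in turn is doubly bonded to O8. Its partner in each member is a terminal alkyne, with C10 triply bonded to C2 and one hydrogen on C2. The right-hand side of each member is one molecule, built on a six-membered ring that contains one oxygen atom. That ring runs from O5 through C1, C9, C3 and C2 to C10, which is bonded back to O5. The right-hand side has two bonds that the left-hand side lacks, O5-C10 and C3-C2. No bond is gone outright. O5-C1 drops to a single bond, and so does C9-C3. C1-C9 rises to a double bond. C10-C2, triple on the left-hand side, is double on the right-hand side. The one changed group is the substituent on C10: a methoxy group, bound through its oxygen, in the methoxy member and a chlorine atom in the chloro member. On the left-hand side this group stands directly on an alkyne carbon whose bonds change. On the right-hand side it stands on the same atom, C10, now the ring carbon between O5 and C2.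

Only the kind of energy changes; level and medium stay B3LYP-D3(BJ)/def2-SVP and the gas phase; two reaction energies within 1.0 kcal/mol of each other are too close to call; otherwise the more negative one is named as the lower; neither kind of energy has structures of its own: structures and harmonic frequencies are those of B3LYP-D3(BJ)/def2-SVP; one definition serves both members: right-hand side less left-hand side, taken between the separate, relaxed molecules of the two sides; each free energy is that of ideal gases at 1 atm and 298.15 K; both reactions join two molecules into one; the entropy lost with the free motion of two molecules enters only the free energy, with a plus sign.

The methoxy member has a reaction energy of -75.8 kcal/mol in electronic energy, the chloro member one of -67.9 kcal/mol; the two differ by 7.9 kcal/mol, with the methoxy member the lower.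

The reaction energies in free energy are -55.9 kcal/mol (the methoxy member) and -50.6 kcal/mol (the chloro member): a difference of 5.3 kcal/mol, and the methoxy member lies lower.

Subtracting the methoxy member's reaction energy from the chloro member's gives the energy of a formal exchange: the chloro member's reaction forwards, the methoxy member's backwards.

Between electronic energy and free energy the shifts in reaction energy are +19.9 kcal/mol for the methoxy member, +17.3 kcal/mol for the chloro member; with its sign, the difference is +7.9 kcal/mol before and +5.3 kcal/mol after the change, 2.6 kcal/mol apart.

For this class the count runs over 335 pairs, which draw on 231 reactions: the median sizes are 18.8 kcal/mol for the shift of a reaction energy and 0.5 kcal/mol for the change of a difference; in eight pairs out of ten the change stays at 1.1 kcal/mol or less; for the 218 pairs that can be ranked in electronic energy, the ranking in free energy is the same in 202, reversed in none and too close to call in 16; this pair is one of the pairs counted for the class.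

Given a further pair from this class, the difference in electronic energy is kept as the estimate in free energy, with 1.1 kcal/mol either way covering eight cases out of ten; the lower member stays the lower in 202 of 218 pairs that can be ranked; a difference changes by 0.5 kcal/mol in the median, a reaction energy on its own shifts by 18.8 kcal/mol: at least twice as much; whether the harmonic treatment is right in itself, these counts do not say.

Carried over unchanged, this pair's difference would be off by 2.6 kcal/mol, outside the 1.1 kcal/mol allowed; and the methoxy member keeps the lower reaction energy from electronic energy to free energy.

How often such an estimate holds was counted on some computed cases of the class; for further cases it may hold less often.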